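`C[S@@:3]([CH2:4][C:7](Br)=[CH2:6])=[O:8]`

C6-O8 is the bond to be made and C4-S3 the bond to be broken in `C[S@@:3]([CH2:4][C:7](Br)=[CH2:6])=[O:8]>>C[S:3][O:8][CH2:6][C:7](Br)=[CH2:4]`.

As drawn, from left to right, this step is a [2,3]-sigmatropic rearrangement of an allylic sulfoxide or selenoxide (the Mislow-Evans type).

What is the molecule on the left? It is a sulfoxide: S3 carries a methyl group, a double bond to O8 and the methylene C4, and its configuration is drawn as defined. C4 is joined to C7, which bears the bromine and a double bond to the terminal methylene C6.

What is the molecule on the right? It is a sulfenate ester, an open chain with no stereocentre at S3 as drawn. The methyl group stands on S3, S3 on O8, and O8 on the methylene C6; C6 is joined to C7, which bears the bromine, and C4 is now the terminal methylene.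

What becomes of the other bonds among the reacting atoms? S3-O8 drops to a single bond, C6-C7 drops to a single bond, and C7-C4 rises to a double bond.

A reaction energy is the difference between the reactant and the product, each at its lowest located minimum; electronic energies in the gas phase are used throughout; one set of geometries, optimised at B3LYP-D3(BJ)/def2-SVP, serves both levels.

For this step the calculation gives a reaction energy of -1.2 kcal/mol at M06-2X/def2-TZVP and of 0.8 kcal/mol at ωB97M-V/def2-TZVP; that is a shift of +2.0 kcal/mol; the two levels give the reaction energy opposite signs.

Over 139 counted steps of this class, shifts run from 0.0 kcal/mol to +2.2 kcal/mol in eight cases of ten, with a median of +1.4 kcal/mol; this step, one of those counted, lies inside that span.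

On a further step of the class, add 1.4 kcal/mol to the value at M06-2X/def2-TZVP, and the result estimates its reaction energy at ωB97M-V/def2-TZVP, usually to within 1.4 kcal/mol, that span's farthest reach from its median; such a margin covers the move from one level to the other and says nothing of the error left at the second.

This step by the rule: -1.2 kcal/mol plus 1.4 kcal/mol comes to 0.2 kcal/mol, against 0.8 kcal/mol at ωB97M-V/def2-TZVP; 0.6 kcal/mol apart, inside the margin.

How often such an estimate holds was counted on some computed cases of the class; for further cases it may hold less often.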